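The question is how high the barrier of `O=[C:1]1[C@@H:9]2C[C@@H](c3cccc(C(F)(F)F)c3)[C@@H:5]([CH:3]=[CH:8]2)[O:6]1>>O=[C:1]=[O:6].FC(F)(F)c1cccc([C@@H]2C[CH:9]=[CH:8][CH:3]=[CH:5]2)c1` lies and what its transition state looks like, first as reasoned from the structures and then as computed.

The forecaster thought at first sight that the lactone bridge would leave as carbon dioxide while the pi electrons would relax into a conjugated diene. As drawn, from left to right, this step is a retro-Diels-Alder loss of carbon dioxide from the bicyclic adduct of a 2-pyrone and an alkene. The reactant is a bicyclic lactone with the bridgeheads C9 and C5. C1 is the carbonyl carbon of the lactone bridge, bonded to C9 and to O6, and O6 is bonded to C5. Another bridge holds the double bond between C3 and C8. The remaining bridge holds a methylene carbon and the carbon that bears the aryl group with its trifluoromethyl group. From the drawing, C9-C1 and C5-O6 break, O6-C1 rises to a double bond, C9-C8 and C3-C5 rise to double bonds, and C8-C3 drops to a single bond.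

The forecaster reasoned that six electrons would move in a cycle. It reasoned that the very stable carbon dioxide would make the step exothermic. The forecaster argued that the product diene would bring no special stabilisation that could lower the barrier. It expected the height of a thermal loss of carbon dioxide from a bridged lactone. The forecaster judged that the aryl group would stand remote from the forming diene and should hardly touch the barrier. It reasoned that C9-C1 would be the stronger of the two breaking bonds and that oxygen lone pairs would ease the loosening of C5-O6. The forecaster expected both bonds to be long at the saddle point, since the diene conjugation and the straightening of the carbon dioxide would be only partly developed. It concluded that these long bonds would make the transition state central.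

For the energies, the level is ωB97M-V/def2-TZVP//B3LYP-D3(BJ)/def2-SVP in the gas phase and the energies are given in electronic energy, unless something else is named; a barrier is counted from the reactant at its lowest located minimum. The step as a whole comes with a reaction energy in electronic energy between the separate, relaxed molecules of the two sides at ωB97M-V/def2-TZVP//B3LYP-D3(BJ)/def2-SVP in the gas phase that comes to -1.9 kcal/mol. The calculation gives a barrier of 38.9 kcal/mol in electronic energy above the reactant at its lowest located minimum at ωB97M-V/def2-TZVP//B3LYP-D3(BJ)/def2-SVP in the gas phase. The blind forecast of 33.0 kcal/mol for the barrier in electronic energy above the reactant at its lowest located minimum at ωB97M-V/def2-TZVP//B3LYP-D3(BJ)/def2-SVP in the gas phase was 5.9 kcal/mol too low.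

Now the geometry of the two breaking bonds. The path opens with C9-C1 measuring 1.53 Å at the reactant end of the path and reaches C9-C1 measuring 1.78 Å at the transition state. The forecast of 2.30 Å for C9-C1 was 0.52 Å too long. For the bond to oxygen, the optimised structures have C5-O6 measuring 1.45 Å at the reactant end of the path and then C5-O6 measuring 2.20 Å at the transition state. The forecast of 2.05 Å for C5-O6 was 0.15 Å too short, which counts as a hit.

How far have the bonds come at the saddle point? The bond orders are of Wiberg's kind, in the IAO basis and the charges are IAO charges, at B3LYP-D3(BJ)/def2-SVP. The bond order of C5-O6 at the transition state, 0.26, is smaller than that of C9-C1, 0.60. Around the ring the saddle point shows a C9-C8 bond order of 1.27 at the transition state and a C3-C5 bond order of 1.44, next to a C8-C3 bond order of 1.44. The leaving group has an O6-C1 bond order of 1.51. The lactone oxygen appears as O6 with a charge of -0.34 e at the reactant end of the path and then as O6 with a charge of -0.45 e at the transition state. Along the path the bonds change in one stage, and along the path C5-O6 changes before C9-C1. C5-O6 is further along than C9-C1 at the transition state. C9-C1 has made 36% of its change in bond order at the transition state, and C5-O6 has made 71% of its change in bond order. The two breaking bonds have made 54% of their change in bond order on average, and the step has a synchronicity of 0.68 at the transition state. The blind forecast that the transition state would be central holds: the saddle point is central.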